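This case opens at the reactant end of the path, where every bond stands as drawn in the two molecules: `FC(F)(F)[C:8]#[N+:2][O-:4].O=C1C=C(F)C(=O)[CH:7]=[CH:3]1>>O=C1C=C(F)C(=O)[C@H:7]2[C:8](C(F)(F)F)=[N:2][O:4][C@@H:3]12`. The step drawn here, read from left to right, is a 1,3-dipolar cycloaddition of a nitrile oxide to an alkene.

Take the nitrile oxide `[O-:4][N+:2]#[C:8]C(F)(F)F` at that end. Its reacting atoms form an open chain of three, C8, N2 and O4, with a triple bond drawn between C8 and N2 and a single bond between N2 and O4. The formal charges stand on the two heteroatoms: positive on N2, negative on O4. C8 carries the trifluoromethyl group as its one substituent.

The alkene `O=C1[CH:3]=[CH:7]C(=O)C(F)=C1` is a six-membered ring of carbon atoms holding two carbonyl groups, set opposite each other across the ring, and two carbon-carbon double bonds. One of these double bonds is C7-C3, the one that reacts. Each of its carbons bears a hydrogen atom and is bonded to a carbonyl carbon. The other double bond carries the fluorine atom and stays as drawn. That fluorine stands on the ring carbon next to the carbonyl group attached to C7, while the carbonyl group attached to C3 has a ring carbon bearing hydrogen as its other neighbour. The two ends of the alkene differ as drawn, and the reaction as drawn joins C8 to C7 and O4 to C3.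

Two bonds form in this step: C8-C7 and O4-C3. Two others change in order as drawn. C8-N2 drops from the triple bond of the reactant to the double bond of the product. C7-C3 drops to a single bond and becomes the bond shared by the old ring and the new one. O4-N2 is drawn single on both sides of the reaction, and the formal charges on N2 and O4 are gone in the product. In the product, C7 and C3 each keep their hydrogen atom and are drawn as stereocentres, C8 keeps the trifluoromethyl group, and the fluorine-bearing double bond and both carbonyl groups stand as they did in the reactant. At the saddle point the reacting atoms C8, C7, C3, O4 and N2 form a ring of five atoms.

A bond's progress is the share made of its change in Wiberg bond order from end to end of the path; the energies, electronic, in the gas phase, at B3LYP-D3(BJ)/def2-SVP, count from the complex of the two partners. This step's barrier is 12.1 kcal/mol and its reaction energy -31.3 kcal/mol. At the saddle point C8-C7 measures 2.17 Å (bond order 0.30) and O4-C3 measures 2.35 Å (bond order 0.21). On the mean the two forming bonds have come 27% of their way at the saddle point; the 1,461 steps of its class computed alike show a median of 26%, eight of ten between 21% and 31%: this step lies inside that span. Halved at the median of their reaction energies, -34.6 kcal/mol, these steps show a median of 24% at the saddle points of the more downhill half and of 29% in the other half: in this class the bonds have come less far at the saddle points of the more downhill steps; this step is of the less downhill half. Three classes, computed alike and ordered by their median reaction energies, each with that median and, behind it, the median of how far the bonds have come at its saddle points: this step's own class, 1,461 steps: -34.6 kcal/mol, 26%; 299 steps of the kind a 1,3-dipolar cycloaddition of a sulfine (a thiocarbonyl oxide) to an alkene: -30.6 kcal/mol, 37%; 409 steps of the kind a retro-hetero-Diels-Alder loss of carbon dioxide from a 3,6-dihydro-2-pyranone to a diene: -0.4 kcal/mol, 53%. A next step of this step's class has 5 points to allow for around the class's median: eight of ten or more of its steps keep within that; less far the more downhill that next step is. For steps of this kind the more reliable ωB97M-V/def2-TZVP puts the reaction energy about 10 kcal/mol lower than B3LYP-D3(BJ)/def2-SVP does, which would make it about -41 kcal/mol for this step. At ωB97M-V/def2-TZVP the median reaction energy for this step's class would be about -45 kcal/mol in place of -34.6 kcal/mol. At ωB97M-V/def2-TZVP the median reaction energy for the 1,3-dipolar cycloaddition of a sulfine to an alkene would be about -27 kcal/mol in place of -30.6 kcal/mol.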